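`O=[C:7]=[O:5].[H]/[N:6]=[C:3]1/[C:8](=C)[CH2:9]1`

Let us start with the ring of six reacting atoms at the saddle point and walk round it on the board: N6, C7, O5, C8, C9, C3. On one side we have carbon dioxide, `O=[C:7]=[O:5]`, which brings C7 and O5. On the other side we have `[H]/[N:6]=[C:3]1/[C:8](=C)[CH2:9]1`, a three-membered carbon ring made of C3, C8 and C9, with an imine nitrogen N6 outside the ring on C3 and a methylene group outside the ring on C8.

Now we read the changes off the drawings. N6-C7 forms. C8-O5 forms. C8-C9 breaks, and the small carbon ring is gone with it. In the drawings, C7-O5 drops to a single bond, C3-C9 rises to a double bond, and N6-C3 drops to a single bond. What we end with is `C=[c:8]1[o:5][c:7](=O)[nH:6][c:3]1=[CH2:9]`, a five-membered ring with one oxygen and one nitrogen in it, a carbonyl group on C7 between them, and two methylene groups outside the ring, one of them being C9.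

All of that happens in one step, and the stationary points on the board were optimised at B3LYP-D3(BJ)/def2-SVP in the gas phase. Every other level we have is a single point on those same structures. Here we fix our convention: barriers are counted from the separated molecules; unless something else is named they are given in electronic energy, in the gas phase, at B3LYP-D3(BJ)/def2-SVP.

So what do we want to ask? How high is the barrier at the geometry's own level? And what does the number do when we go from there to each of the three other levels?

We take the shifts before the barriers. Staying with the same basis set, in electronic energy in the gas phase, the change from B3LYP-D3(BJ)/def2-SVP to B3LYP/def2-SVP//B3LYP-D3(BJ)/def2-SVP raises the barrier, counted from the separated molecules, by 3.8 kcal/mol. Turning to the next level, in electronic energy in the gas phase, the change from B3LYP-D3(BJ)/def2-SVP to M06-2X/def2-TZVP//B3LYP-D3(BJ)/def2-SVP raises the barrier, counted from the separated molecules, by 4.6 kcal/mol. For the remaining one, in electronic energy in the gas phase, the change from B3LYP-D3(BJ)/def2-SVP to ωB97M-V/def2-TZVP//B3LYP-D3(BJ)/def2-SVP raises the barrier, counted from the separated molecules, by 3.9 kcal/mol.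

Now we write the barriers themselves under each other, in that same order of levels: the barrier in electronic energy above the separated molecules in the gas phase, always with the saddle point and the minima on both sides as optimised at B3LYP-D3(BJ)/def2-SVP, comes to 32.6 kcal/mol at B3LYP-D3(BJ)/def2-SVP, 36.5 kcal/mol at B3LYP/def2-SVP, 37.2 kcal/mol at M06-2X/def2-TZVP and 36.6 kcal/mol at ωB97M-V/def2-TZVP.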